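A: How high is the barrier of this step?

B: We will reach that number at the end of our walk; the drawing comes first. Here is the step: `[Rh+2:5]<-1<-2<-3<-4(<-[c]5(C)[c]1([c-]4(C)[c]2([c]35C)C)C)([O:3]C(=[O:2])C)<-[n:6]1cccnc1-c1n(CC)nc(-c2c3ccccc3ccc2)[cH:1]1>>[Rh+2:5]<-1<-2<-3<-4<-5(<-[c]6(C)[c]4(C)[c]1([c]3([c-]62C)C)C)(<-[O:3]=C(C)[OH:2])[c:1]1c(-c2[n:6]5cccn2)n(CC)nc1-c1c2ccccc2ccc1`

A: Where do the figures along the path come from?

B: The neural network potential OrbMol v2 supplied the geometries and energies.

A: What sits on the metal?

B: The ligands of Rh5 at the start include pentamethylcyclopentadienyl and acetate. The acetate holds Rh5 through O3, and its other oxygen, O2, stands apart from the metal. A pyrimidine ring holds Rh5 through N6. That ring hangs on a pyrazole, whose nitrogen carries an ethyl group. A naphthyl group sits on the far side of the pyrazole, and C1, bearing H1, lies between the carbons that carry the pyrimidine and the naphthyl group.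

A: Which atoms move?

B: By the drawing, Rh5-C1 and H1-O2 form, and C1-H1 breaks. At the end, a metallacycle runs through Rh5, C1, two carbons and N6, and acetic acid stays on the metal through O3, with the former H1 now on O2. The drawing shows a metalation of an aromatic carbon by rhodium, with the proton passed to a bound carboxylate.

A: Does C1 touch the metal before the step begins?

B: The drawing omits it, but at the start C1 is in contact with Rh5.

A: What charge does the complex carry?

B: The complex is a cation with one charge, computed without a counterion.

A: Which form of the complex serves as the start?

B: The start is the form with one arm of the carboxylate free, and the cost of getting there from the chelate is not counted.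

A: How do the reacting atoms travel along the path?

B: At the outset Rh5-C1 is 2.49 Å, at the top 2.17 Å, at the finish 2.04 Å. At the outset C1-H1 is 1.09 Å, at the top 1.34 Å. H1-O2 runs from 1.30 Å at the top to 0.99 Å at the finish.

A: And the bonds that stay on the metal throughout?

B: Rh5-O3 passes from 2.07 Å at the outset to 2.12 Å at the top and to 2.19 Å at the finish. Rh5-N6 runs from 2.13 Å through 2.14 Å at the top to 2.14 Å.

A: What do the angles at the top look like?

B: At the top the angle C1-H1-O2 comes to 172°. The angle O3-Rh5-C1 is 98° at the top. At the top the angle N6-Rh5-C1 is 77°, at the finish 78°.

A: Now back to my opening question. How were the energies obtained, and what do they leave aside?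

B: OrbMol v2 approximates ωB97M-V/def2-TZVPD, and a small network taught at that level on similar steps corrected its electronic energies. Zero-point energy is not part of the electronic energies, and a hydrogen moves in this step. The scale is gas-phase electronic energy, from the starting minimum. The path climbs to a saddle point 10.8 kcal/mol above the start. The barrier is that of one starting conformer. The profile also gives 14.1 kcal/mol for the reverse step. The step ends 3.3 kcal/mol below its start.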